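The azide `Fc1ccc([N:2]=[N+:1]=[N-:5])cc1` carries a fluorophenyl ring on N2, with N1 in the middle of the chain and N5 bare at the other end. The alkyne `C[C:4]#[C:9]c1ccoc1` has a methyl group on C4 and a furan ring on C9. Each end of the azide can meet either end of the alkyne, and that leaves two ways to close a ring. Which atoms meet on each?

Path 1 is drawn as `Fc1ccc([N:2]=[N+:1]=[N-:5])cc1.C[C:4]#[C:9]c1ccoc1>>C[c:4]1[n:2](-c2ccc(F)cc2)[n:1][n:5][c:9]1-c1ccoc1`: N2-C4 forms and N5-C9 forms. Path 2 is drawn as `Fc1ccc([N:2]=[N+:1]=[N-:5])cc1.C[C:4]#[C:9]c1ccoc1>>C[c:4]1[n:5][n:1][n:2](-c2ccc(F)cc2)[c:9]1-c1ccoc1`: N2-C9 forms and N5-C4 forms. Both products hold a new five-membered ring of three nitrogens and two carbons. In the product of path 1 the methyl-bearing C4 stands beside N2 and the furan-bearing C9 beside N5. In the product of path 2 the furan-bearing C9 stands beside N2, next to the fluorophenyl ring. The drawings fix which atoms end up joined. They leave open how high the way there is, and that is what needs asking.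

What could be expected from the structures alone? The forecaster reasoned that in path 2 the two aryl rings would be pressed together across the forming N2-C9 bond. The forecaster pictured path 1 with the methyl group beside the aryl ring on N2. It thought that this arrangement would spare the two rings that contact. The forecaster argued that the furan ring would act as a donor and push electron density toward the methyl-bearing C4. It reasoned that C4 should pair with N2, mistakenly taken as the electrophilic end of the azide; that end is in fact the terminal N5. That pairing would be the N2-C4 bond of path 1, while path 2 would ask N2 to attack the donor-bearing C9. The forecaster expected that path 1 would have the lower barrier, and it judged that the preference would not be large.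

What follows is electronic energy at ωB97M-V/def2-TZVP on geometries from B3LYP-D3(BJ)/def2-SVP in the gas phase, with each barrier counted from the separated molecules, wherever nothing else is named. On the ranking of the two barriers, the blind forecast that path 1 would have the lower barrier does not hold: the barrier in electronic energy above the separated molecules at ωB97M-V/def2-TZVP//B3LYP-D3(BJ)/def2-SVP in the gas phase on path 1, 21.3 kcal/mol, is higher than that on path 2, 19.8 kcal/mol. The blind forecast of 1.5 kcal/mol for the gap by which path 1 would lie below the other, both barriers taken in electronic energy above the separated molecules at ωB97M-V/def2-TZVP//B3LYP-D3(BJ)/def2-SVP in the gas phase, came out 3.0 kcal/mol too large.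

A barrier is one number, and it leaves open how close the reacting atoms stand at the saddle point. What do the two geometries look like? Take path 1 first, with N2-C4 and N5-C9 as its new bonds. N2-C4 at the transition state of path 1, 2.26 Å, is longer than N5-C9, 2.15 Å. Path 2 has N2-C9 and N5-C4 as its new bonds. N2-C9 at the transition state of path 2, 2.32 Å, is longer than N5-C4, 2.08 Å.

Distances in ångström are one measure, and a sceptic wants a second one that is scaled to each bond's own change from start to end. That measure needs a definition: by bond order is meant the Wiberg bond order in the IAO basis, at B3LYP-D3(BJ)/def2-SVP. N2-C4 stands at 20% of its change in bond order at the transition state of path 1, and N5-C9 stands at 24% of its change in bond order. On this measure, N5-C9 and N2-C4 are about equally far along at the transition state of path 1. The same question goes to the other path. N2-C9 stands at 18% of its change in bond order at the transition state of path 2, and N5-C4 stands at 26% of its change in bond order.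

Where do these saddle points lie on the way from the reactants to the products? The transition state is early in both paths.

With the geometries in hand, the two barriers can be set side by side once more, now as a single gap. The barrier in electronic energy above the separated molecules at ωB97M-V/def2-TZVP//B3LYP-D3(BJ)/def2-SVP in the gas phase of path 1 lies 1.5 kcal/mol above that of path 2. Path 2 is favoured over path 1, of the paths computed.

Do the two products differ in energy? The reaction energy in electronic energy between the separate, relaxed molecules of the two sides at ωB97M-V/def2-TZVP//B3LYP-D3(BJ)/def2-SVP in the gas phase on path 2, -70.6 kcal/mol, and that on path 1, -70.8 kcal/mol, are about the same.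

One check remains: how much does the gap hang on the method behind the energies? The same transition states can be weighed with the method that made their geometries: the barrier in electronic energy above the separated molecules at B3LYP-D3(BJ)/def2-SVP in the gas phase on path 1, 15.7 kcal/mol, is higher than that on path 2, 13.9 kcal/mol.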